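`C/[N:1]=[C:6](\c1ccco1)[O:2][c:9]1ccccc1`

Two bonds are in play here, C9-N1 and C9-O2, and the drawing to work from is `C/[N:1]=[C:6](\c1ccco1)[O:2][c:9]1ccccc1>>C[N:1]([C:6](c1ccco1)=[O:2])[c:9]1ccccc1`. On the left stands a single neutral molecule, an imidate. Its central carbon, C6, is double-bonded to N1 and single-bonded to O2, and its third neighbour is a furan ring, attached through the ring carbon next to the furan oxygen. N1 carries a methyl group. O2 carries a phenyl ring, attached at C9, and that ring has no other substituent. Seen from C9, the oxygen that holds it now and the nitrogen that will hold it are both attached to C6, with C6 the only atom between them. Reactant and product are isomers: nothing comes in from outside and nothing leaves. The phenyl ring moves from O2 to N1 within the one molecule, as C9-N1 forms and C9-O2 breaks. Across the same atoms, O2-C6 rises to a double bond and C6-N1 drops to a single bond. What comes out is a tertiary amide: N1 now bears C9 as well as its methyl group and C6, and O2 is a carbonyl oxygen whose only neighbour is C6.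

The numbers of 36 reactions of our own computing, each, as drawn, a Chapman rearrangement, stand together on a card (a summary in numbers, counted over reactions of one class) of this reaction's class; without exception they start from an aryl or pyridin-2-yl N-methylimidate, a phenyl acetimidate with an aryl or furyl group on nitrogen, or phenyl N-(3-methoxyphenyl)formimidate, with a second aromatic ring on the imidoyl carbon, on the ring that shifts or on nitrogen. At ωB97M-V/def2-TZVP//B3LYP-D3(BJ)/def2-SVP in the gas phase, all energies are electronic; a barrier counts from the minimum at the reactant end of the path. On the card the middle eight tenths of the barriers run from 39.4 kcal/mol to 44.5 kcal/mol, around a median of 41.0 kcal/mol. Tried on its own members, each left out in turn, the median of the others misses the calculated barrier by 1.8 kcal/mol on the mean; 53% of these estimates lie within two kcal/mol. The other members' median gives this reaction 41.2 kcal/mol. The calculation on this reaction itself puts the barrier at 40.5 kcal/mol. Held against the range that eight in ten of the card's barriers fill, this barrier lies inside it. Estimate and calculation lie 0.7 kcal/mol apart, the estimate too high; on the mean the card errs by 1.8 kcal/mol, so this miss is the smaller. At the saddle point, C9-N1: between 1.81 Å and 1.89 Å in eight of ten of the card's reactions, 1.83 Å by the card's estimate, 1.84 Å in the calculation; C9-O2: between 1.69 Å and 1.79 Å in eight of ten of the card's reactions, 1.70 Å by the card's estimate, 1.71 Å in the calculation.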